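In the reactant `CS[C@]1(C)C[C@H:3]2[C:8](=O)[O:7][C@@H:6]1[CH:1]=[CH:2]2` the bridgehead C6 carries the ring oxygen O7 and stands next to a quaternary carbon that bears a methyl group and a methylthio group. The other bridgehead, C3, carries the carbonyl carbon C8 and stands next to a ring methylene. Between the bridgeheads runs a two-carbon bridge with the double bond between C1 and C2, joined to C6 through C1 and to C3 through C2. Another bridge leads from C3 through C8 and O7 to C6, and this is the bridge that departs in the step `CS[C@]1(C)C[C@H:3]2[C:8](=O)[O:7][C@@H:6]1[CH:1]=[CH:2]2>>O=[C:8]=[O:7].CS[C@]1(C)C[CH:3]=[CH:2][CH:1]=[CH:6]1`. As drawn, from left to right, this step is a retro-Diels-Alder loss of carbon dioxide from the bicyclic adduct of a 2-pyrone and an alkene.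

Two bonds break, C3-C8 and C6-O7, and the departing unit ends up as carbon dioxide, where O7-C8 rises to a double bond. In the ring, C3-C2 rises to a double bond and C1-C6 rises to a double bond, while C2-C1 drops to a single bond. The six-membered carbon ring stays intact as a diene, and the methyl and methylthio groups stay on their carbon. The saddle point and the minima on both sides were optimised at B3LYP-D3(BJ)/def2-SVP in the gas phase, and every other level here is a single point on those structures. How high does the saddle point stand above the adduct, and how far does that number differ when the dispersion term, the basis set or the functional is changed? Does the step end below or above its start at each level?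

Unless something else is named, an energy here is an electronic energy at B3LYP-D3(BJ)/def2-SVP in the gas phase, and a barrier is counted from the reactant at its lowest located minimum. The dispersion term comes up first: at B3LYP-D3(BJ)/def2-SVP, in electronic energy, the D3(BJ) dispersion term moves the barrier, counted from the reactant at its lowest located minimum, by 0.8 kcal/mol, which counts as about the same. For a change of basis set alone, going from B3LYP-D3(BJ)/def2-SVP to B3LYP-D3(BJ)/def2-TZVP//B3LYP-D3(BJ)/def2-SVP, in electronic energy in the gas phase, lowers the barrier, counted from the reactant at its lowest located minimum, by 2.7 kcal/mol. For a change of functional alone, going from B3LYP-D3(BJ)/def2-SVP to PBE0-D3(BJ)/def2-SVP//B3LYP-D3(BJ)/def2-SVP, in electronic energy in the gas phase, raises the barrier, counted from the reactant at its lowest located minimum, by 5.3 kcal/mol. With functional and basis set both changed, going from B3LYP-D3(BJ)/def2-SVP to PBE0-D3(BJ)/def2-TZVP//B3LYP-D3(BJ)/def2-SVP, in electronic energy in the gas phase, raises the barrier, counted from the reactant at its lowest located minimum, by 3.4 kcal/mol. A third functional, with a basis set of its own, is the remaining case: going from B3LYP-D3(BJ)/def2-SVP to ωB97X-D/6-311+G(d,p)//B3LYP-D3(BJ)/def2-SVP, in electronic energy in the gas phase, raises the barrier, counted from the reactant at its lowest located minimum, by 4.4 kcal/mol. As for the barriers themselves, keeping the structures of the saddle point and of the minima on both sides as B3LYP-D3(BJ)/def2-SVP gave them, the barrier in electronic energy above the reactant at its lowest located minimum in the gas phase is 28.4 kcal/mol at B3LYP-D3(BJ)/def2-SVP, 29.2 kcal/mol at B3LYP/def2-SVP, 25.7 kcal/mol at B3LYP-D3(BJ)/def2-TZVP, 33.7 kcal/mol at PBE0-D3(BJ)/def2-SVP, 31.8 kcal/mol at PBE0-D3(BJ)/def2-TZVP and 32.8 kcal/mol at ωB97X-D/6-311+G(d,p).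

The two ends of the step remain, the adduct on one side and carbon dioxide with the diene on the other. For these minima the calculation has a reaction energy of -6.5 kcal/mol between the separate, relaxed molecules of the two sides, in electronic energy at B3LYP-D3(BJ)/def2-SVP in the gas phase. Next comes a reaction energy of -11.9 kcal/mol between the separate, relaxed molecules of the two sides, in electronic energy at B3LYP/def2-SVP//B3LYP-D3(BJ)/def2-SVP in the gas phase. The series goes on with a reaction energy of -12.7 kcal/mol between the separate, relaxed molecules of the two sides, in electronic energy at B3LYP-D3(BJ)/def2-TZVP//B3LYP-D3(BJ)/def2-SVP in the gas phase. Then stands a reaction energy of 0.8 kcal/mol between the separate, relaxed molecules of the two sides, in electronic energy at PBE0-D3(BJ)/def2-SVP//B3LYP-D3(BJ)/def2-SVP in the gas phase. After it comes a reaction energy of -3.7 kcal/mol between the separate, relaxed molecules of the two sides, in electronic energy at PBE0-D3(BJ)/def2-TZVP//B3LYP-D3(BJ)/def2-SVP in the gas phase. The series closes with a reaction energy of -7.8 kcal/mol between the separate, relaxed molecules of the two sides, in electronic energy at ωB97X-D/6-311+G(d,p)//B3LYP-D3(BJ)/def2-SVP in the gas phase.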